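Bonds to make and break in `C[N+:1](C)([C@H:3](C1CC1)[CH:2]=[CH2:6])[O-:9]>>C[N:1](C)[O:9][CH2:6]/[CH:2]=[CH:3]/C1CC1`: C6-O9 has to form and C3-N1 has to break. As drawn, from left to right, this step is a [2,3]-Meisenheimer rearrangement of an allylic amine oxide. The reactant is one neutral molecule with two formal charges: N1 carries the plus and O9, bonded to it, the minus. Besides O9, N1 bears two methyl groups and C3. C3 is a stereocentre, drawn with one configuration; it bears one hydrogen, a cyclopropyl group and a vinyl group, with C2 as the inner vinyl carbon and C6 as the terminal methylene. Worth noting for later: O9, N1, C3, C2 and C6 make a chain of five atoms, and the new bond joins its two ends. C6-C2 drops to a single bond and C2-C3 rises to a double bond. The product has no formal charges. O9 now links N1 to C6, and the new double bond is drawn trans, with C6 on C2 and the cyclopropyl group on C3, which is no longer a stereocentre. The geometries come from B3LYP-D3(BJ)/def2-SVP; the barriers, electronic energies in the gas phase, count from the reactant at its lowest located minimum. This step's barrier reads 21.9 kcal/mol at M06-2X/def2-TZVP and 20.9 kcal/mol at ωB97M-V/def2-TZVP, a move by -1.0 kcal/mol. The median move among 91 steps of its class computed alike is -1.5 kcal/mol; eight of ten moves range from -1.9 kcal/mol to +0.1 kcal/mol: this step lies inside that span. The class's median move, -1.5 kcal/mol, is smaller than the allowance, so it is the allowance that counts; the ωB97M-V/def2-TZVP barrier of a next step computed alike is estimated from its M06-2X/def2-TZVP barrier by adding the class's median, and 1.6 kcal/mol is the allowance: in eight of ten cases or more a counted step stayed within the allowance. If nothing is added, this step's barrier at M06-2X/def2-TZVP is 1.0 kcal/mol off the one at ωB97M-V/def2-TZVP; with the median added the sum reads 20.4 kcal/mol and misses by 0.5 kcal/mol: within the allowance. This step is one of the 91 steps counted.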